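One bond has to be made and one broken in `C=[CH:5][CH2:2]/[N:3]=[N:1]/N>>C=[CH:5][N:1](N)[N:3]=[CH2:2]`. C5-N1 forms. C2-C5 breaks. What changes in this step is this: a carbon-nitrogen bond forms, a carbon-carbon bond breaks, a carbon-nitrogen single bond becomes a double bond and a nitrogen-nitrogen double bond becomes a single bond; the class of this step holds steps that start from one molecule, taken from a public data set and computed anew, that share one pattern of such changes with it. The class takes in which changing bonds share an atom and leaves out all else in a structure; in size the members go up to 10 non-hydrogen atoms. The reactant, `C=[CH:5][CH2:2]/[N:3]=[N:1]/N`, is an open-chain triazene: a row of three nitrogen atoms with an allyl group on one end and an amino group forming the other. C2 is the methylene carbon of the allyl group; it bears two hydrogens and is bonded to C5 and N3. C5 is the inner carbon of the vinyl part, with one hydrogen and a double bond to a terminal methylene carbon. N3 bears no hydrogen and is double-bonded to N1, which carries the amino group and no hydrogen. In the same step, C2-N3 rises to a double bond and N1-N3 drops to a single bond. At the saddle point, C5, C2, N3 and N1 form a ring of four atoms. What is new in the product, `C=[CH:5][N:1](N)[N:3]=[CH2:2]`, is a vinyl group on N1, which also keeps its amino group, and a methylene end on N3, with C2 bearing its two hydrogens and no carbon neighbour. In this class one molecule passes through the saddle point; level, geometries and harmonic frequencies: B3LYP-D3(BJ)/def2-SVP, gas phase; both barriers count from the minimum at the reactant end of the path. To the electronic barrier is added the change in zero-point energy, the energy that a molecule's vibrations keep even at absolute zero. This step's barrier goes from 73.9 kcal/mol in electronic energy to 72.0 kcal/mol with zero-point energy: by -1.9 kcal/mol. Counted over 31 of the class's steps, the correction has a median of -2.1 kcal/mol; the middle four fifths reach from -2.9 kcal/mol to -1.4 kcal/mol; the step told here lies inside that range. With 2.1 kcal/mol taken off, the electronic barrier met the barrier with zero-point energy within 0.8 kcal/mol in at least four of five counted steps; the same serves for a further step of the class. Here: 71.8 kcal/mol with the median correction, 72.0 kcal/mol by the calculation: 0.2 kcal/mol apart, inside the margin.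

How often such an estimate holds was counted on some computed cases of the class; for further cases it may hold less often.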